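At the reactant end of the path lies `C[C:9]#[N+:5][N-:3][C:6](c1ccncc1)=[O:2]`, an open chain. A methyl group is attached to C9, and C9 is triply bonded to N5, which carries the formal positive charge. N5 is bonded to N3, which carries the formal negative charge, and N3 is bonded to C6. C6 bears a pyridine ring and is doubly bonded to O2. The step as drawn is `C[C:9]#[N+:5][N-:3][C:6](c1ccncc1)=[O:2]>>C[c:9]1[n:5][n:3][c:6](-c2ccncc2)[o:2]1`. The step drawn here, read from left to right, is a ring closure of an N-acyl nitrile imine to a 1,3,4-oxadiazole.

The drawn product contains a five-membered ring with two nitrogen atoms and one oxygen atom, and it carries no formal charges. The ring is made up of C9, N5, N3, C6 and O2, in that sequence. Reading the two sides atom by atom, C9 and O2 share no bond on the left and are direct neighbours on the right. C9-O2 is thus the new bond, and it closes the ring. No bond is drawn as breaking. C9-N5 is drawn triple on the left and C6-O2 double, and both stand inside the ring on the right. N3-C6, a single bond on the left, gains double-bond character in the ring. The methyl group and the pyridine ring keep their places on C9 and C6.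

The drawing settles connectivity and formal charge. The height of the path, the position of its transition state and the energy separating its two ends remain open, and for these a review must turn to the calculation. Unless something else is named, an energy here is an electronic energy at B3LYP-D3(BJ)/def2-SVP in the gas phase, and a barrier is counted from the minimum at the reactant end of the path. The bond orders are of Wiberg's kind, in the IAO basis and the charges are IAO charges. Along the path the bonds change in one stage.

The atoms to read along the path are C9 and O2, the pair joined by the new bond. In the calculation, 25% into the stretch of the path in which the bonds change, the electronic energy at B3LYP-D3(BJ)/def2-SVP in the gas phase stands at 7.1 kcal/mol above the minimum at the reactant end of the path; C9-O2 is 2.32 Å long (bond order 0.20).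

Where does the transition state lie? The transition state comes at 26% of the stretch of the path in which the bonds change. How far has the bond change come at that saddle point? Judged by how far the bond change has come at the transition state, 16% (under 40% early, over 60% late), the transition state is early; the per cent of the stretch says where it lies on the way, which is another measure. How high is the barrier? The calculation gives a 7.1 kcal/mol barrier in electronic energy above the minimum at the reactant end of the path at B3LYP-D3(BJ)/def2-SVP in the gas phase. Right beside it stands a 5.2 kcal/mol barrier in electronic energy above the minimum at the reactant end of the path at ωB97M-V/def2-TZVP//B3LYP-D3(BJ)/def2-SVP in the gas phase.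

At what position on the stretch does C9-O2 reach the middle of its change? C9-O2 is half changed at 61% of the stretch of the path in which the bonds change.

The same pair, C9 and O2, is the one to read once more. On the computed path, 95% into the stretch of the path in which the bonds change, the electronic energy at B3LYP-D3(BJ)/def2-SVP in the gas phase stands at 20.7 kcal/mol below the minimum at the reactant end of the path; C9-O2 is 1.50 Å long (bond order 0.97). The point at 95% of that stretch is not the path's end: its energy stands 10.7 kcal/mol above the minimum at the product end of the path. The calculation returns a reaction energy of -31.4 kcal/mol in electronic energy between the minima at the two ends of the path at B3LYP-D3(BJ)/def2-SVP in the gas phase. On the same geometries the more reliable ωB97M-V/def2-TZVP gives this step a reaction energy of -39.5 kcal/mol.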